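`CC(C)/[CH:7]=[S+:2]/[O-:1].c1coc([CH:5]=[CH2:6])c1>>CC(C)[C@@H:7]1[S:2][O:1][C@@H:5](c2ccco2)[CH2:6]1`

`CC(C)/[CH:7]=[S+:2]/[O-:1].CN(C)C(=O)[CH:5]=[CH2:6]>>CC(C)[C@H:7]1[S:2][O:1][C@H:5](C(=O)N(C)C)[CH2:6]1`

Read from left to right, both reactions drawn here are of one class: each is a 1,3-dipolar cycloaddition of a sulfine (a thiocarbonyl oxide) to an alkene.

Same in both reactions: the sulfine, with S2 in the middle, O1 at one end and C7 at the other. S2 has a formal plus charge and O1 a formal minus charge. C7 carries an isopropyl group and one hydrogen. Also the same: the double bond between C5 and C6, with C6 as a methylene end. Two bonds form, C7-C6 and O1-C5. C7-S2 drops to a single bond, and C6-C5 drops to a single bond. No bond breaks as drawn.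

The one change is the group on C5, an atom that takes part in a new bond. In the 2-furyl member, C5 carries a furan ring, attached through the ring carbon next to the furan oxygen. In the dimethylcarbamoyl member, C5 carries a carbonyl carbon with a dimethylamino group on it, making that alkene the dimethylamide of acrylic acid.

Each product is a neutral, saturated ring of five atoms: O1, S2, C7, C6, C5. The isopropyl group sits on C7, and C6 is the ring methylene between C7 and C5. The 2-furyl member's product has the furan ring on C5, and the dimethylcarbamoyl member's product has the amide group there.

Which barrier is the lower is said only for gaps over 1.0 kcal/mol; both levels use one set of geometries, optimised at B3LYP-D3(BJ)/def2-SVP; the barriers are given in electronic energy, in the gas phase; both members' barriers are counted from the separated molecules. Each member's transition state is the exo one; the endo paths are not compared here.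

For the 2-furyl member the barrier at M06-2X/def2-TZVP is 16.6 kcal/mol, for the dimethylcarbamoyl member it is 12.9 kcal/mol: the two lie 3.7 kcal/mol apart, and the dimethylcarbamoyl member has the lower barrier.

At ωB97M-V/def2-TZVP, the 2-furyl member has a barrier of 17.4 kcal/mol and the dimethylcarbamoyl member one of 13.4 kcal/mol, a gap of 4.0 kcal/mol with the dimethylcarbamoyl member as the lower.

The barriers move by +0.8 kcal/mol for the 2-furyl member and by +0.5 kcal/mol for the dimethylcarbamoyl member between M06-2X/def2-TZVP and ωB97M-V/def2-TZVP; with its sign, as the dimethylcarbamoyl member's barrier less the 2-furyl member's, the gap reads -3.7 kcal/mol and then -4.0 kcal/mol: a move of 0.3 kcal/mol.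

Among 481 counted pairs that 378 reactions of the class form, barriers move by 0.3 kcal/mol in the median, gaps by 0.2 kcal/mol, each taken without its sign; in eight of ten pairs the gap moves by 0.4 kcal/mol at most; the order that is called at M06-2X/def2-TZVP, in 337 pairs, stands at ωB97M-V/def2-TZVP in 320, is turned round in none and is too close to call in 17; the count takes in this pair too.

For a further pair of this class, the gap at M06-2X/def2-TZVP carries over to ωB97M-V/def2-TZVP as it is, within 0.4 kcal/mol in eight cases of ten; the barriers themselves move somewhat further: 0.3 kcal/mol in the median against 0.2 kcal/mol, less than twice as far; what is counted is what the change of level does to a pair's gap, not the error of either level.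

The gap of this pair moves by 0.3 kcal/mol, which lies within the 0.4 kcal/mol that covers eight cases of ten; the order of the two holds, with the dimethylcarbamoyl member the lower at M06-2X/def2-TZVP as at ωB97M-V/def2-TZVP.

How often such an estimate holds was counted on some computed cases of the class; for further cases it may hold less often.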